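The reaction as drawn is `c1cc(ccc1C)NC(=O)C1=C(CO[C@@H]1c1ccc(cc1)OC)[CH:8]=[CH2:6].C1CCCC(C1)[C:1]#[N+:2][O-:5]>>c1cc([C@H]2OCC([C@@H:8]3[O:5][N:2]=[C:1](C4CCCCC4)[CH2:6]3)=C2C(=O)Nc2ccc(C)cc2)ccc1OC`. The substrate contains a five-membered ring with one oxygen atom and one carbon-carbon double bond. One carbon of that double bond carries a vinyl group, and the other carries an amide whose nitrogen bears a methylated benzene ring. A methoxyphenyl group stands on the ring carbon next to the ring oxygen. In the vinyl group, C8 is attached to the ring and C6 is the terminal methylene. The cyclohexyl nitrile oxide has its cyclohexyl group on C1, which is triply bonded to N2, and N2 is bonded to O5. In the product C6-C1 and C8-O5 are new bonds, C6-C8 becomes a single bond, and C1-N2 becomes a double bond. A new five-membered ring stands there on the old oxygen ring. The reaction is a cycloaddition of a nitrile oxide to a terminal alkene.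

The forecaster saw the drawings, the bonds that change, the method and the questions, but no number. The forecaster pictured one step in which both new bonds form at an unequal pace. The forecaster reasoned that conjugation of the vinyl group with the ring double bond should stabilise the character developing at C8. That conjugation should also make the transition state somewhat asynchronous. The forecaster expected the carbon-carbon bond to run in front. It reasoned that the oxygen end should close less readily, with C8 the more substituted carbon and its conjugation retained for longer. The forecaster expected an early to middling transition state, with C8-O5 the longer of the two forming bonds. The two partners should bind each other through dispersion and through contact between the nitrile oxide oxygen and the amide hydrogen or the aromatic rings. Part of that binding should be lost at the transition state, so the forecaster expected the barrier to stand above the intrinsic value for separated partners.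

Energies and geometries were obtained with OrbMol v2 (a neural network potential). The potential approximates ωB97M-V with def2-TZVPD. Energies and geometries both carry a correction from a small network taught on similar steps at the potential's target DFT level. In what follows, counting starts at the partners' complex, in gas-phase electronic energy. The calculation returns an activation barrier of 15.7 kcal/mol. The blind forecast of 15.0 kcal/mol for the barrier turned out 0.7 kcal/mol too low. Next comes a reaction energy of -43.0 kcal/mol, between the path's two minima. The barrier starts from one arrangement and conformer of the partners, and a lower one may exist.

As for the bonds, GFN2-xTB yielded the Wiberg bond orders and the charges. The two forming bonds show a bond order of 0.30 for C6-C1 in the transition state and a bond order of 0.16 for C8-O5. Beside them stand a bond order of 1.60 for C6-C8, a bond order of 2.09 for C1-N2 and a bond order of 1.36 for N2-O5.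

Now the distances. The carbon-carbon bond comes out with C6-C1 at 1.50 Å at the path's product end and a C6-C1 distance of 2.12 Å at the transition state. The forecast of 2.22 Å for C6-C1 ended up 0.10 Å too long. The carbon-oxygen bond has C8-O5 measuring 1.44 Å at the product end and a C8-O5 distance of 2.34 Å at the transition state. The forecast of 2.42 Å for C8-O5 proved 0.08 Å too long.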